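Keep your eye on the groups that sit on and next to the reacting atoms in this drawing: `O=c1o[cH:1][cH:5][cH:9][cH:2]1.O=C[C:3](Cl)=[CH2:6]>>O=C[C@@:3]1(Cl)[C@@H:1]2OC(=O)[C@@H:2]([CH:9]=[CH:5]2)[CH2:6]1`. As drawn, from left to right, this step is a Diels-Alder reaction of a 2-pyrone with an alkene. What do you see on the pyrone? It is a six-membered lactone ring, with one ring oxygen and a carbonyl carbon bonded to it. C1 carries one hydrogen and stands next to the ring oxygen, and C2 carries one hydrogen and stands next to the carbonyl carbon. Between them lie C5 and C9, each with one hydrogen. And the alkene? C3 bears a chlorine atom and a formyl group, and C6 is a methylene end. What is new on the product side? Two bonds form: C1-C3 joins the carbon beside the ring oxygen to the carbon with the chlorine atom and the formyl group, and C2-C6 joins the carbon beside the carbonyl carbon to the methylene end. What is gone? C5-C1, C2-C9 and C6-C3 each drop to a single bond, and C9-C5 rises to a double bond. You now have a bicyclic lactone with C1 and C2 as its bridgeheads. Three bridges link them: the ring oxygen with the carbonyl carbon, C5 with C9, and C3 with C6. Reaction energies are differences between the separate, relaxed molecules of the two sides; the comparison is of electronic energies in the gas phase; both levels are run on one set of geometries, from B3LYP-D3(BJ)/def2-SVP. The reaction energy of this step is -24.4 kcal/mol at M06-2X/def2-TZVP, -28.2 kcal/mol at ωB97M-V/def2-TZVP, a shift of -3.8 kcal/mol. In this class, with 317 steps counted, the shift has a median of -4.1 kcal/mol, eight of ten from -4.7 kcal/mol to -3.5 kcal/mol; among those counted, this step lies inside that span. On a further step of the class, the reaction energy at ωB97M-V/def2-TZVP is estimated as the one at M06-2X/def2-TZVP less 4.1 kcal/mol, allowing 0.6 kcal/mol, that span's farthest reach from its median; such a margin covers the move from one level to the other and says nothing of the error left at the second. On this step: -24.4 kcal/mol less 4.1 kcal/mol gives -28.5 kcal/mol, where ωB97M-V/def2-TZVP gives -28.2 kcal/mol, a gap of 0.3 kcal/mol, inside the margin.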